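`C[C@H:7](c1ncco1)[OH:9].C1C[C:4](=[O:5])C1`

What sits on the reacting atoms, before anything is computed? On one side stands a secondary alcohol, whose carbon C7 carries H7, the hydroxyl oxygen O9 with its H9, a methyl group and one other group. On the other side stands cyclobutanone, `[O:5]=[C:4]1CCC1`, with the carbonyl carbon C4 bonded to O5 and to two ring methylene groups. Drawn in full for the oxazol-2-yl member, the exchange is `C[C@H:7](c1ncco1)[OH:9].C1C[C:4](=[O:5])C1>>C[C:7](c1ncco1)=[O:9].C1C[CH:4]([OH:5])C1`.

Which bonds have to change? H7-C4 and H9-O5 form, while H7-C7 and O9-H9 break. In the same step C7-O9 rises to a double bond and C4-O5 drops to a single bond. The products in this member are the ketone `CC(=O)c1ncco1` and the alcohol `OC1CCC1`. All four members share these changes and the same partner.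

What differs, then? Only the group on C7. In the oxazol-2-yl member, `C[C@@H:7]([OH:9])c1ncco1`, that group is bonded through the ring carbon standing between the ring nitrogen and the ring oxygen. In the 3-furyl member, `C[C@@H:7]([OH:9])c1ccoc1`, it is bonded through the ring carbon next but one to the ring oxygen. Both groups are five-membered rings with two double bonds as drawn. The cyclobutyl member, `C[C@@H:7]([OH:9])C1CCC1`, and the methoxymethyl member, `COC[C@@H:7](C)[OH:9]`, carry saturated groups instead. The cyclobutyl group is a four-membered ring of carbons. The methoxymethyl group puts a methylene between C7 and an ether oxygen, and that oxygen bears a methyl group. Two pairs, then, as drawn: the unsaturated rings and the saturated groups.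

What would one look for from these drawings alone? The forecaster reasoned that C7 would turn electron poor as it gave up its hydrogen as a hydride, and that a group able to feed electron density into that carbon should bring the barrier down. The forecaster expected that the 3-furyl member would have the lowest barrier, with its ring spreading the charge at C7 and stabilising the ketone being formed. It reasoned that the cyclobutyl member should come next, since its bent ring bonds would lend some support to the neighbouring carbon. The forecaster argued that the oxazol-2-yl member would lie above that, since withdrawal by induction should outweigh conjugation with the forming carbonyl. The forecaster judged that the methoxymethyl member would have the highest barrier of the four, since its oxygen could only withdraw by induction and its ketone would gain no stabilisation.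

A barrier needs a convention: here the level is ωB97M-V/def2-TZVP//B3LYP-D3(BJ)/def2-SVP in the gas phase, energies are told in electronic energy and a barrier is measured from the separated molecules, save where something else is named. The blind forecast that the barriers would rise in the order the 3-furyl member, the cyclobutyl member, the oxazol-2-yl member and the methoxymethyl member does not hold: in rising order of the barrier in electronic energy above the separated molecules at ωB97M-V/def2-TZVP//B3LYP-D3(BJ)/def2-SVP in the gas phase: the 3-furyl member, 26.9 kcal/mol, and the cyclobutyl member, 27.6 kcal/mol, about the same; the methoxymethyl member, 29.7 kcal/mol; the oxazol-2-yl member, 31.1 kcal/mol. How wide is the whole spread? The four members cover a range of 4.2 kcal/mol between the lowest and the highest value of the barrier in electronic energy above the separated molecules at ωB97M-V/def2-TZVP//B3LYP-D3(BJ)/def2-SVP in the gas phase in the series.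

What do the structures at the top of the climb look like? Does H7 sit in the same place in every member? The optimised structures have lengths of 1.31 Å for H7-C4 and 1.36 Å for H7-C7 at the transition state of the oxazol-2-yl member and lengths of 1.32 Å for H7-C4 and 1.34 Å for H7-C7 at the transition state of the methoxymethyl member. A further pair is lengths of 1.32 Å for H7-C4 and 1.35 Å for H7-C7 at the transition state of the cyclobutyl member and lengths of 1.31 Å for H7-C4 and 1.37 Å for H7-C7 at the transition state of the 3-furyl member.

Lengths alone leave open how far each bond has changed, and that needs a definition: charges are IAO charges and bond orders are Wiberg bond orders in the IAO basis, at B3LYP-D3(BJ)/def2-SVP. On average the four forming and breaking bonds stand at 48% of their change in bond order at the transition state of the oxazol-2-yl member, while on average the four forming and breaking bonds stand at 51% of their change in bond order at the transition state of the methoxymethyl member. On average the four forming and breaking bonds stand at 50% of their change in bond order at the transition state of the cyclobutyl member, and on average the four forming and breaking bonds stand at 49% of their change in bond order at the transition state of the 3-furyl member. The transition state is central in all four members.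

How evenly do the bonds change? The structures come with a synchronicity of 0.95 at the transition state of the oxazol-2-yl member and a synchronicity of 0.99 at the transition state of the methoxymethyl member. Next to these stand a synchronicity of 0.97 at the transition state of the cyclobutyl member and a synchronicity of 0.95 at the transition state of the 3-furyl member. Two members can be looked at bond by bond. H7-C7 and H7-C4 are about equally far along at the transition state of the oxazol-2-yl member, and at the transition state of the oxazol-2-yl member, H9-O5 and O9-H9 are about equally far along. At the transition state of the methoxymethyl member, H7-C4, H9-O5, H7-C7 and O9-H9 are about equally far along.

Which charge does H7 carry on its way across? The saddle points hold 0.09 e on H7 at the transition state of the oxazol-2-yl member and 0.09 e on H7 at the transition state of the methoxymethyl member. Beside them stand 0.08 e on H7 at the transition state of the cyclobutyl member and 0.09 e on H7 at the transition state of the 3-furyl member.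

One quantity remains, the balance between the two sides of the equation. In rising order of the reaction energy in electronic energy between the separate, relaxed molecules of the two sides at ωB97M-V/def2-TZVP//B3LYP-D3(BJ)/def2-SVP in the gas phase: the 3-furyl member, -2.0 kcal/mol; the cyclobutyl member, 0.2 kcal/mol; the oxazol-2-yl member, 3.4 kcal/mol, and the methoxymethyl member, 4.0 kcal/mol, about the same. Does the reaction energy go along with the barrier here? Among the four members, in every pair that differs in both, the lower barrier in electronic energy above the separated molecules at ωB97M-V/def2-TZVP//B3LYP-D3(BJ)/def2-SVP in the gas phase goes with the lower reaction energy between the separate, relaxed molecules of the two sides; in one further pair the barrier differs though the reaction energy does not.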